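The bonds to be made and broken can be read straight off the drawing, `F[Si:2](F)(F)[CH2:5]/[CH:9]=[CH:7]/C1OCCO1>>F[Si:2](F)(F)[C@@H:7](C1OCCO1)[CH:9]=[CH2:5]`: Si2-C7 forms and Si2-C5 breaks. As drawn, from left to right, this step is a 1,3-silyl shift of an allylsilane. On the left-hand side, silicon carries three fluorines and sits on the methylene carbon C5. C9 is the next carbon along, and C7 is the other end of the three-carbon unit, double-bonded to C9. C7 also carries a ring. That ring holds two oxygens and has five atoms. The silicon group has to travel from one end of the three-carbon unit to the other, and the alkene moves the opposite way: C5-C9 rises to a double bond and C9-C7 drops to a single bond. On the right-hand side, C7 carries silicon, the ring and a hydrogen, and C5 is the end of a terminal alkene.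

A bench chemist has a few plain questions here. How high is the saddle point between these two structures? How much does that height change when the same structures are recalculated by other methods? Does a surrounding solvent shift it? And once silicon has arrived on C7, does the product lie above or below the starting material?

To quote any height at all, the terms have to be fixed: barriers are counted from the reactant at its lowest located minimum; unless something else is named they are given in electronic energy, in the gas phase, at ωB97M-V/def2-TZVP//B3LYP-D3(BJ)/def2-SVP. In the calculation, the shift of silicon from C5 to C7 takes a 45.8 kcal/mol barrier at ωB97M-V/def2-TZVP//B3LYP-D3(BJ)/def2-SVP in the gas phase, in electronic energy, above the reactant at its lowest located minimum.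

That figure is one of several that belong to the same saddle point. Leave the geometries untouched and change only the method that prices them. With the saddle point and the minima on both sides kept as optimised at B3LYP-D3(BJ)/def2-SVP, the barrier in electronic energy above the reactant at its lowest located minimum in the gas phase comes to 45.2 kcal/mol at B3LYP-D3(BJ)/def2-SVP, 46.8 kcal/mol at B3LYP/6-31G(d), 48.1 kcal/mol at B3LYP-D3(BJ)/def2-TZVP, 47.2 kcal/mol at ωB97X-D/def2-TZVP and 45.8 kcal/mol at ωB97M-V/def2-TZVP. Three of these figures can also be read as a move away from the level that produced the geometries. Take them one at a time. For the first, going from B3LYP-D3(BJ)/def2-SVP to B3LYP/6-31G(d)//B3LYP-D3(BJ)/def2-SVP, in electronic energy in the gas phase, raises the barrier, counted from the reactant at its lowest located minimum, by 1.6 kcal/mol. For the second, going from B3LYP-D3(BJ)/def2-SVP to B3LYP-D3(BJ)/def2-TZVP//B3LYP-D3(BJ)/def2-SVP, in electronic energy in the gas phase, raises the barrier, counted from the reactant at its lowest located minimum, by 2.9 kcal/mol. For the third, going from B3LYP-D3(BJ)/def2-SVP to ωB97X-D/def2-TZVP//B3LYP-D3(BJ)/def2-SVP, in electronic energy in the gas phase, raises the barrier, counted from the reactant at its lowest located minimum, by 2.0 kcal/mol.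

Solvent comes last. Nothing in the drawn structures carries a formal charge, and the question is simply whether a surrounding continuum moves the saddle point relative to the reactant. Two solvents were tried, each with two continuum models. For the first solvent, going from the gas phase to a conductor-like polarizable continuum model of acetonitrile at B3LYP-D3(BJ)/def2-SVP, in electronic energy, moves the barrier, counted from the reactant at its lowest located minimum, by 0.5 kcal/mol, which counts as about the same. With its other model, going from the gas phase to the SMD (solvation model based on density) continuum model of acetonitrile at B3LYP-D3(BJ)/def2-SVP, in electronic energy, moves the barrier, counted from the reactant at its lowest located minimum, by 0.8 kcal/mol, which counts as about the same. For the second solvent, going from the gas phase to a conductor-like polarizable continuum model of toluene at B3LYP-D3(BJ)/def2-SVP, in electronic energy, moves the barrier, counted from the reactant at its lowest located minimum, by 0.3 kcal/mol, which counts as about the same. With its other model, going from the gas phase to the SMD (solvation model based on density) continuum model of toluene at B3LYP-D3(BJ)/def2-SVP, in electronic energy, moves the barrier, counted from the reactant at its lowest located minimum, by 0.2 kcal/mol, which counts as about the same.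

What remains is the end of the path, with silicon on C7 and the alkene between C5 and C9. The step has a -1.3 kcal/mol reaction energy at B3LYP-D3(BJ)/def2-SVP in the gas phase, in electronic energy, between the minima at the two ends of the path. The path ends with a -0.2 kcal/mol reaction energy at ωB97M-V/def2-TZVP//B3LYP-D3(BJ)/def2-SVP in the gas phase, in electronic energy, between the minima at the two ends of the path.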